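A: Bonds first. The step as drawn is `C[C@@H]1C[C@@H]2[C@@](CC[C@]3(C)[C@@H]4CC(=O)c5c(C)c(c([c:7]c5[C@]4(C)CC[C@@]23C)OC[CH:3]=[CH2:2])O)(CC1=O)C>>C1[C@]2([C@]([C@H]3[C@](CC([C@H](C)C3)=O)(C1)C)(CC[C@@]1(C)c3[c:7]4c(OC[C@H:3]4[CH2:2])c(O)c(c3C(C[C@@H]21)=O)C)C)C`. C3-C7 forms, and C2-C3 turns into a single bond. No drawn bond breaks.

B: What sits on the reacting atoms?

A: C7 is the ring carbon that carries the radical, and it bears no hydrogen. One neighbour of C7 bears the ether oxygen, and the other is a ring-fusion carbon. The same aromatic ring also carries a hydroxyl group and a methyl group. The ether oxygen is joined through a methylene group to C3, and C3 carries C2 as its terminal methylene.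

B: Which carbon of the double bond does C7 bond to?

A: C3, the inner one. In the product the new ring holds the ether oxygen and the methylene group, and C2 stands outside that ring as a methylene radical. As drawn, the step is an attack of an aryl radical on an allyl group that makes a five-membered ring.

B: Two questions, then. How far apart are C3 and C7 in the transition state, and how far has C2-C3 stretched there?

A: The optimised structures have a C3-C7 separation of 2.25 Å in the transition state and C3-C7 at 1.53 Å at the path's end.

B: And C2-C3?

A: The computation finds C2-C3 at 1.32 Å in the path's first minimum, C2-C3 at 1.35 Å at the transition state and C2-C3 at 1.49 Å at the end of the path.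

B: How high is the step?

A: For the energies, numbers mean gas-phase free energy (Grimme's treatment of low modes, at 298 K and 1 atm), measured from the reactant-side minimum. OrbMol v2 (a neural network potential) produced both geometries and energies. The step has a barrier of 6.1 kcal/mol. The path began from one starting conformer.

B: And the product?

A: Here the step comes with a reaction energy of -25.4 kcal/mol between the minima at either end. The potential was built to copy ωB97M-V in def2-TZVPD.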